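`O=c1c2cnccc2ncn1C[C:3]([C@H]1NCC[C@@H]1O)=[O:7].[IrH+:4]<-1<-2<-3<-4<-5(<-[c]6([c]1(C)[c-]2(C)[c]3([c]46C)C)C)[O:1]CC[NH:6]5C`

Next to the metal Ir4 sit hydride H4 and the amine nitrogen N6 that carries H6 and a methyl group, as the step shows: `O=c1c2cnccc2ncn1C[C:3]([C@H]1NCC[C@@H]1O)=[O:7].[IrH+:4]<-1<-2<-3<-4<-5(<-[c]6([c]1(C)[c-]2(C)[c]3([c]46C)C)C)[O:1]CC[NH:6]5C>>O=c1c2cnccc2ncn1C[C@@H:3]([C@H]1NCC[C@@H]1O)[OH:7].[Ir+:4]1<-2<-3<-4<-5(<-[c-]6(C)[c]5([c]4(C)[c]2(C)[c]36C)C)[N:6](C)CC[O:1]1`

At the start Ir4 bears pentamethylcyclopentadienyl and an amino alkoxide. A neural network potential named OrbMol v2 supplied both geometries and energies. Arrows mark ligand atoms that lend electrons to the metal, and neighbouring carbons with arrows are held side-on as one unit. The charges drawn on the metal and on its ring cancel, and the complex is neutral. The partner is a ketone: C3 carries O7, a methylene on a ring nitrogen of a fused pair of rings, pyridine and pyrimidinone, and a carbon of a pyrrolidine ring with a hydroxyl group. At the start and at the end the two molecules lie together as one complex. The step is the reduction of a carbonyl group by an iridium hydride and the amine bound beside it. As drawn, C3-H4 and O7-H6 form while Ir4-H4 and N6-H6 break.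

The forecaster had the structures, the type of step, the method and a remark on the start, but no number. The forecaster pictured a concerted outer-sphere delivery, with the ketone staying off the metal while hydride H4 went to C3 and the acidic amine proton H6 went to O7 around one closed ring of atoms. It reasoned that the methylated carbon ring and the anionic oxygen O1 both pushed electron density onto iridium, which made H4 strongly hydridic, and that O1 and N6, once N6 had lost H6, could donate to the electron-poor metal as it emerged. It judged the carbonyl fairly electrophilic, flanked by a withdrawing methylene on the heterocyclic amide nitrogen and by the carbon bearing the ring amine, and reasoned that its two bulky substituents still left a face open to the metal. It supposed that the starting minimum already held a hydrogen bond from N6-H6 to O7, perhaps helped by the ring hydroxyl, which added a little to the barrier, while charge separation stayed modest as proton and hydride moved nearly together. On those grounds it settled on a low barrier, with hydride transfer leading proton transfer at a saddle point somewhat early to central. It pictured Ir4-H4 stretching only modestly, the heavy metal's bond being long and soft, and C3-H4 still long, well short of full formation.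

How far has each hydrogen travelled at the transition state? At the saddle point the hydride lies nearer to carbon than to the metal but still bridges both, and the proton is on the move. Before the step Ir4-H4 is 1.60 Å, at the saddle point 2.06 Å. C3-H4 is 1.18 Å in the transition state and 1.10 Å after the step. The guess for C3-H4 in the transition state, 1.58 Å, came out 0.40 Å too long. The guess for Ir4-H4 in the transition structure, 1.73 Å, came out 0.33 Å too short. N6-H6 is 1.01 Å before the step and 1.15 Å at the saddle point. O7-H6 is 0.97 Å after the step. The saddle-point length of O7-H6 is left out, as the method fixes it less well. The angle N6-H6-O7 measures 168° in the transition structure. O7-C3 stands at 1.34 Å in the transition structure, against 1.21 Å before the step and 1.41 Å after the step. At the transition state Ir4-N6 stands at 2.10 Å; it is 2.16 Å before the step and 1.94 Å after the step. Ir4-O1 is 2.06 Å before the step, 1.99 Å at the transition state and 1.98 Å after the step.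

What does the step cost? OrbMol v2 was fitted to ωB97M-V/def2-TZVPD; a small network trained at this level on like steps corrected its electronic energies. Zero-point energy is not part of the electronic energies, and a hydrogen moves in this step. Gas-phase electronic energy is meant, measured from the starting minimum. The answer is a barrier that comes to 14.2 kcal/mol. Only one starting conformer and arrangement of the partners was followed. For the barrier the guess was 9.0 kcal/mol, 5.2 kcal/mol too low. The end minus the start is -0.6 kcal/mol, too little to call one the lower. This is one step of the cycle, from a complex treated as already formed.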